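`CC(C)C[C:7](=O)[O:5]/[CH:2]=[CH:1]\[CH:9]=[N:8]\C`

The acyl carbon C7 bears a carbonyl oxygen and an isobutyl group and is joined to O5, the oxygen of an enol ester, whose other neighbour is the alkene carbon C2; at the other end of the chain, the imine nitrogen N8 bears a methyl group and is double-bonded to C9: `CC(C)C[C:7](=O)[O:5]/[CH:2]=[CH:1]\[CH:9]=[N:8]\C>>CC(C)C[C:7](=O)[N:8](C)/[CH:9]=[CH:1]\[CH:2]=[O:5]`. As drawn, from left to right, this step is a 1,5-shift of an acyl group from oxygen to nitrogen. C2, C1 and C9 each bear one hydrogen and link O5 to N8 in an unbranched chain, with C1 as its middle atom and C9 joined to C1 by a single bond. The new N8-C7 bond joins the imine nitrogen to the acyl carbon, and the O5-C7 bond breaks. The drawn bonds of the chain change as well: C2-O5 rises to a double bond, C1-C2 drops to a single bond, C9-C1 rises to a double bond, and N8-C9 drops to a single bond. The product is an amide and an aldehyde in one molecule: N8 now bears the acyl group, the methyl group and C9, and O5 is the carbonyl oxygen of an aldehyde at C2. Electronic energies in the gas phase, barriers from the reactant at its lowest located minimum; both levels on geometries from B3LYP-D3(BJ)/def2-SVP. -3.4 kcal/mol: by so much this step's barrier moves from B3LYP/def2-SVP, 15.5 kcal/mol, to B3LYP-D3(BJ)/def2-SVP, 12.1 kcal/mol. Its class, 146 steps computed alike, has a median of -3.3 kcal/mol for that change, with eight of ten from -4.8 kcal/mol to -0.8 kcal/mol: this step lies inside that span. A next step of this class computed alike: its barrier at B3LYP/def2-SVP plus the class's median, give or take 2.5 kcal/mol, is what to expect at B3LYP-D3(BJ)/def2-SVP: it held in eight of ten or more of these steps. Taken as it is, this step's barrier at B3LYP/def2-SVP misses the one at B3LYP-D3(BJ)/def2-SVP by 3.4 kcal/mol; with the median added the sum reads 12.2 kcal/mol and misses by 0.1 kcal/mol: within the allowance. The 146 steps counted include this step.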